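Which bonds have to be made, and which have to give up order, in `[CH:7]#[N+:3][NH-:4].C[C:5](C)=[CH:2]C=O>>C[C:5]1(C)[NH:4][N:3]=[CH:7][C@@H:2]1C=O`?

The step drawn here, read from left to right, is a 1,3-dipolar cycloaddition of a nitrile imine to an alkene.

Two bonds form: C7-C2 and N4-C5. C7-N3 drops to a double bond, and C2-C5 drops to a single bond. The nitrogen-nitrogen link is drawn single on both sides.

What does `[CH:7]#[N+:3][NH-:4]` bring to these bonds? It is a chain of three heavy atoms. C7 carries one hydrogen and stands at one end, triply bonded to N3. N3, in the middle, carries the formal positive charge. N4, at the other end, carries the formal negative charge and one hydrogen. The two ends of this chain, C7 and N4, are the atoms that take up the new bonds.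

What does `C[C:5](C)=[CH:2]C=O` bring? Its alkene carbons are C2 and C5. C5 carries two methyl groups and no hydrogen. C2 carries one hydrogen and the aldehyde group, whose carbonyl carbon is attached directly to C2. The carbon-oxygen double bond of that group stands outside the bonds that change.

Which end meets which carbon? C7 meets C2, the carbon with the aldehyde group, and N4 meets C5, the carbon with the two methyl groups. At the saddle point the reacting atoms form a ring of five atoms, and the aldehyde's carbonyl group there is s-cis to the reacting C2-C5 double bond.

What is new in `C[C:5]1(C)[NH:4][N:3]=[CH:7][C@@H:2]1C=O`? It holds a five-membered ring of three carbons and two nitrogens, and the formal charges are gone. C5 bears N4 beside its two methyl groups, N4 still bears its hydrogen, and C7 bears its hydrogen and a double bond to N3. C2 bears C7, its hydrogen and the aldehyde group, and it is drawn as a single configuration.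

Electronic energies in the gas phase, barriers from the separated molecules; both levels on geometries from B3LYP-D3(BJ)/def2-SVP.

-7.2 kcal/mol: by so much this step's barrier moves from B3LYP/def2-SVP, 10.4 kcal/mol, to B3LYP-D3(BJ)/def2-SVP, 3.2 kcal/mol.

Its class, 173 steps computed alike, has a median of -6.6 kcal/mol for that change, with eight of ten from -7.9 kcal/mol to -5.7 kcal/mol: this step lies inside that span.

In eight of ten or more of these steps the class's median, added to the barrier at B3LYP/def2-SVP, gave the barrier at B3LYP-D3(BJ)/def2-SVP to within 1.3 kcal/mol: on a next step of the class computed alike allow for that much.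

Held against this step: the sum, 3.8 kcal/mol, lies 0.6 kcal/mol from the barrier at B3LYP-D3(BJ)/def2-SVP, 3.2 kcal/mol: inside the allowance.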